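As drawn, `CC(=O)c1ccc(-[n:2]2[n:6][c:1](C)[o:4][c:8]2=O)cc1>>CC(=O)c1ccc([N-:2][N+:6]#[C:1]C)cc1.O=[C:8]=[O:4]` puts a phenyl ring on N2, and that phenyl ring carries an acetyl group para to N2. C1 carries a methyl group. C8 carries a carbonyl oxygen outside the ring, a second carbonyl in the molecule, separate from the acetyl one. N6 carries no group and stands between N2 and C1, while O4 links C1 to C8. The reactant is one neutral molecule with no formal charges, and its heterocycle is a five-membered ring of two nitrogens, two carbons and one oxygen.

The ring opens at two places: C1-O4 breaks and N2-C8 breaks. These two bonds flank the link between O4 and C8, and that pair of atoms leaves with the carbonyl oxygen as carbon dioxide, in which C8-O4 rises to a double bond. What remains is an open chain with no heterocycle. In it, C1-N6 is drawn as a triple bond, N6 bears a formal positive charge and N2 a formal negative charge. No bond forms between atoms that were apart in the reactant.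

As drawn, this reaction is a loss of carbon dioxide from a 1,3,4-oxadiazol-2(3H)-one to a nitrile imine; a card (a summary in numbers, counted over reactions of one class) of that class is counted over 33 such reactions that we have computed ourselves; without exception they start from a 1,3,4-oxadiazol-2(3H)-one with a methyl, phenyl or pentafluorophenyl group at position 5 and a carbon-bound group on the nitrogen at position 3. All energies here are electronic, at ωB97M-V/def2-TZVP//B3LYP-D3(BJ)/def2-SVP in the gas phase, and a barrier is measured from the minimum at the reactant end of the path. The card's barriers: median 59.2 kcal/mol; eight in ten from 57.3 kcal/mol to 60.1 kcal/mol. As an estimate for a member left out, the median of the others has a mean absolute error of 0.9 kcal/mol; for 88% of the members it lies within two kcal/mol. The other members' median gives this reaction 59.2 kcal/mol. Computed, this reaction's barrier comes to 59.0 kcal/mol. The range of eight in ten of the card's barriers has this one inside it. At 0.2 kcal/mol too high, the estimate's miss is smaller than the card's mean error of 0.9 kcal/mol. At the saddle point, for C1-O4 the card's middle eight tenths run from 2.27 Å to 2.46 Å, the card's estimate is 2.30 Å, the calculated length 2.27 Å; for N2-C8 the card's middle eight tenths run from 1.66 Å to 1.78 Å, the card's estimate is 1.76 Å, the calculated length 1.78 Å.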